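The ring of atoms in which the bonds change has six members, and the reaction as drawn shows them: `C[Si](C)(C)[c:2]1[cH:4][cH:8]o[cH:7]1.FC(F)[CH:1]=[O:6]>>C[Si](C)(C)[C:2]1=[CH:4][C@@H:8]2O[C@H:7]1[O:6][C@@H:1]2C(F)F`. C8, C4, C2 and C7 belong to `C[Si](C)(C)[c:2]1[cH:4][cH:8]o[cH:7]1`, while C1 and O6 belong to `[O:6]=[CH:1]C(F)F`. C8-C1 forms and C7-O6 forms, and these two new bonds close the ring. C4-C2 rises to a double bond. C8-C4 drops to a single bond, C2-C7 drops to a single bond, and C1-O6 drops to a single bond. The transition state is endo, with difluoromethyl as the reference group. The step drawn here, read from left to right, is a hetero-Diels-Alder reaction of a diene with a heterodienophile.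

How high is the climb to this saddle point? And what does the word barrier refer to: which kind of energy, which level, which medium? Each of these has to be pinned down before a number can be read. Energies are given in electronic energy at ωB97M-V/def2-TZVP//B3LYP-D3(BJ)/def2-SVP in the gas phase and a barrier is counted from the separated molecules, unless something else is named.

Bare electronic energy comes first, and the step has a barrier of 16.1 kcal/mol in electronic energy above the separated molecules at ωB97M-V/def2-TZVP//B3LYP-D3(BJ)/def2-SVP in the gas phase. What has to be known next is the effect of the vibrations at their lowest level. With zero-point energy included, the calculation arrives at a barrier of 18.1 kcal/mol in electronic energy with zero-point energy above the separated molecules at ωB97M-V/def2-TZVP//B3LYP-D3(BJ)/def2-SVP in the gas phase. Enthalpy brings a barrier of 17.1 kcal/mol in enthalpy above the separated molecules at ωB97M-V/def2-TZVP//B3LYP-D3(BJ)/def2-SVP in the gas phase. Free energy takes two further choices: how low modes are treated and which standard state applies. The plain harmonic choice gives a barrier of 31.9 kcal/mol in free energy (harmonic, 1 atm) above the separated molecules at ωB97M-V/def2-TZVP//B3LYP-D3(BJ)/def2-SVP in the gas phase. The treatment of low modes after Grimme gives each vibration an entropy between that of a harmonic oscillator and that of a free rotor, the softer the vibration the closer to the rotor, while zero-point energy and enthalpy stay harmonic. That treatment yields a barrier of 32.5 kcal/mol in free energy (low modes after Grimme, 1 atm) above the separated molecules at ωB97M-V/def2-TZVP//B3LYP-D3(BJ)/def2-SVP in the gas phase. The standard state remains to be settled. Harmonic vibrations then yield a barrier of 30.0 kcal/mol in free energy (harmonic, 1 M) above the separated molecules at ωB97M-V/def2-TZVP//B3LYP-D3(BJ)/def2-SVP in the gas phase. The low modes after Grimme yield a barrier of 30.6 kcal/mol in free energy (low modes after Grimme, 1 M) above the separated molecules at ωB97M-V/def2-TZVP//B3LYP-D3(BJ)/def2-SVP in the gas phase.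

All of this rests on one choice of functional and basis set. What do others give on the same structures? On the geometries optimised at B3LYP-D3(BJ)/def2-SVP, the saddle point's and those of the minima on both sides, the barrier in electronic energy above the separated molecules in the gas phase comes to 13.4 kcal/mol at B3LYP-D3(BJ)/def2-SVP, 13.0 kcal/mol at PBE0-D3(BJ)/def2-TZVP, 16.7 kcal/mol at ωB97X-D/6-311+G(d,p), 18.7 kcal/mol at ωB97X-D/def2-TZVP and 16.1 kcal/mol at ωB97M-V/def2-TZVP. Each shift needs a reference, and the reference here is the level of the geometry itself. Taking these in turn, going from B3LYP-D3(BJ)/def2-SVP to PBE0-D3(BJ)/def2-TZVP//B3LYP-D3(BJ)/def2-SVP, in electronic energy in the gas phase, moves the barrier, counted from the separated molecules, by 0.4 kcal/mol: the two values count as about the same. Next, going from B3LYP-D3(BJ)/def2-SVP to ωB97X-D/6-311+G(d,p)//B3LYP-D3(BJ)/def2-SVP, in electronic energy in the gas phase, raises the barrier, counted from the separated molecules, by 3.3 kcal/mol. Then, going from B3LYP-D3(BJ)/def2-SVP to ωB97X-D/def2-TZVP//B3LYP-D3(BJ)/def2-SVP, in electronic energy in the gas phase, raises the barrier, counted from the separated molecules, by 5.3 kcal/mol.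

One question is left on the barrier: what do surroundings do to it? At B3LYP-D3(BJ)/def2-SVP, in electronic energy, a conductor-like polarizable continuum model of acetonitrile in place of the gas phase moves the barrier, counted from the separated molecules, by 0.6 kcal/mol: the two values count as about the same. Next, at B3LYP-D3(BJ)/def2-SVP, in electronic energy, a conductor-like polarizable continuum model of toluene in place of the gas phase moves the barrier, counted from the separated molecules, by 0.3 kcal/mol: the two values count as about the same. Then, at B3LYP-D3(BJ)/def2-SVP, in electronic energy, the SMD (solvation model based on density) continuum model of toluene in place of the gas phase moves the barrier, counted from the separated molecules, by 0.4 kcal/mol: the two values count as about the same.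

Where does the step lead? The path closes with a reaction energy of 6.5 kcal/mol in electronic energy between the minima at the two ends of the path at B3LYP-D3(BJ)/def2-SVP in the gas phase. The step has a reaction energy of 0.3 kcal/mol in electronic energy between the minima at the two ends of the path at ωB97M-V/def2-TZVP//B3LYP-D3(BJ)/def2-SVP in the gas phase.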